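Four bonds have to change in `CCC(=O)[C@@H:1]1[CH2:3][C:4](OC)=[N:9]1>>CCC(=O)/[CH:1]=[N:9]/[C:4](OC)=[CH2:3]`. C3-C1 breaks. C3-C4 rises to a double bond, N9-C1 rises to a double bond, and C4-N9 drops to a single bond.

The reactant, `CCC(=O)[C@@H]1CC(OC)=N1`, holds a four-membered ring with a methoxy group on the carbon of its carbon-nitrogen double bond and an ethyl ketone side chain on the ring carbon across from it. The product, `C=C(/N=C/C(=O)CC)OC`, is an open chain that holds no ring.

As drawn, from left to right, this step is a four-electron ring opening of a 1-azetine.

How high is the saddle point between these two structures? And is that one number, or does it shift when the starting point of the count moves, or when the method of calculation changes? These questions can be taken one at a time.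

Unless something else is named, an energy here is an electronic energy at ωB97M-V/def2-TZVP on geometries from B3LYP-D3(BJ)/def2-SVP in the gas phase, and a barrier is counted from the reactant at its lowest located minimum. The ring opening faces a 39.4 kcal/mol barrier in electronic energy above the reactant at its lowest located minimum at ωB97M-V/def2-TZVP//B3LYP-D3(BJ)/def2-SVP in the gas phase.

From where is that climb counted? The reactant has its lowest minimum, and the path through the saddle point has a minimum of its own at its reactant end. These are two separate starting points. Taken from the second of them, the same saddle point carries a 38.9 kcal/mol barrier in electronic energy above the minimum at the reactant end of the path at ωB97M-V/def2-TZVP//B3LYP-D3(BJ)/def2-SVP in the gas phase.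

What becomes of the figure when the energy method changes and the structures stay as they are? The barrier in electronic energy above the reactant at its lowest located minimum in the gas phase, always with the saddle point and the minima on both sides as optimised at B3LYP-D3(BJ)/def2-SVP, comes to 34.1 kcal/mol at B3LYP-D3(BJ)/def2-SVP, 37.4 kcal/mol at PBE0-D3(BJ)/def2-TZVP, 40.6 kcal/mol at ωB97X-D/def2-SVP and 39.4 kcal/mol at ωB97M-V/def2-TZVP.

Now each move away from the method behind the geometries, one at a time. In electronic energy in the gas phase, the change from B3LYP-D3(BJ)/def2-SVP to PBE0-D3(BJ)/def2-TZVP//B3LYP-D3(BJ)/def2-SVP raises the barrier, counted from the reactant at its lowest located minimum, by 3.3 kcal/mol. Next, in electronic energy in the gas phase, the change from B3LYP-D3(BJ)/def2-SVP to ωB97X-D/def2-SVP//B3LYP-D3(BJ)/def2-SVP raises the barrier, counted from the reactant at its lowest located minimum, by 6.5 kcal/mol.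

What does a continuum around the molecule do to the count? Three comparisons answer that. In the first, going from the gas phase to a conductor-like polarizable continuum model of acetonitrile at B3LYP-D3(BJ)/def2-SVP, in electronic energy, moves the barrier, counted from the reactant at its lowest located minimum, by 0.2 kcal/mol, which counts as about the same. In the second, going from the gas phase to a conductor-like polarizable continuum model of toluene at B3LYP-D3(BJ)/def2-SVP, in electronic energy, moves the barrier, counted from the reactant at its lowest located minimum, by 0.1 kcal/mol, which counts as about the same. In the third, going from the gas phase to the SMD (solvation model based on density) continuum model of toluene at B3LYP-D3(BJ)/def2-SVP, in electronic energy, moves the barrier, counted from the reactant at its lowest located minimum, by 0.7 kcal/mol, which counts as about the same.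

Where does the step lead? Beyond the saddle point lies the open chain. The ring opening carries a 2.6 kcal/mol reaction energy in electronic energy between the minima at the two ends of the path at B3LYP-D3(BJ)/def2-SVP in the gas phase. The same ring opening shows an 8.9 kcal/mol reaction energy in electronic energy between the minima at the two ends of the path at ωB97M-V/def2-TZVP//B3LYP-D3(BJ)/def2-SVP in the gas phase.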